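Both reactions use the same diene, `[CH2:1]=[CH:4]/[CH:7]=[CH:3]/C(C)=O`, with its acetyl group on C3, and both join it to the carbon-oxygen double bond of an aldehyde. For the 2-chlorophenyl member the reaction is drawn as `CC(=O)/[CH:3]=[CH:7]/[CH:4]=[CH2:1].Clc1ccccc1[CH:8]=[O:9]>>CC(=O)[C@H:3]1[CH:7]=[CH:4][CH2:1][C@H:8](c2ccccc2Cl)[O:9]1`. C1-C8 forms and C3-O9 forms, and the reacting atoms make a ring of six atoms. C4-C7 rises to a double bond, and C1-C4, C7-C3 and C8-O9 each drop to a single bond.

What differs is one group. The difluoromethyl member starts from the aldehyde `[O:9]=[CH:8]C(F)F`, with difluoromethyl on C8 in place of 2-chlorophenyl. The group sits directly on C8, an atom that gains a bond, and C8 is bonded to O9, the atom that closes C3-O9. What has to be known? How high is the barrier in each member? Does the change reach C1-C8 alone, or C3-O9 as well? Where does each step end?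

A barrier is worth weighing only once its terms are clear: energies are given in electronic energy at ωB97M-V/def2-TZVP//B3LYP-D3(BJ)/def2-SVP in the gas phase and a barrier is counted from the separated molecules, unless something else is named. Each member's transition state is the exo one; the endo paths are not compared here. In the calculation, going from the 2-chlorophenyl member to the difluoromethyl member lowers the barrier in electronic energy above the separated molecules at ωB97M-V/def2-TZVP//B3LYP-D3(BJ)/def2-SVP in the gas phase by 5.5 kcal/mol, from 25.5 kcal/mol to 20.0 kcal/mol.

A gap in energy leaves the structures still to be examined, and one more term needs fixing: by bond order is meant the Wiberg bond order in the IAO basis, at B3LYP-D3(BJ)/def2-SVP. The group stands on C8. The bond to start from is C1-C8. What distance does the optimised structure of each member have there? C1-C8 at the transition state of the 2-chlorophenyl member, 2.03 Å, and that bond at the transition state of the difluoromethyl member, 2.01 Å, are about the same. Then C3-O9, the bond that O9 makes: what is its length in each member? C3-O9 at the transition state of the difluoromethyl member, 2.12 Å, is longer than that bond at the transition state of the 2-chlorophenyl member, 2.00 Å.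

A length is one measure. How far have the two forming bonds come by bond order? In the computed structures, on average the two forming bonds stand at 45% of their change in bond order at the transition state of the 2-chlorophenyl member, and on average the two forming bonds stand at 40% of their change in bond order at the transition state of the difluoromethyl member. Which bond is out in front? For one member the calculation gives a clear answer: at the transition state of the difluoromethyl member, C1-C8 is further along than C3-O9. Do the two bonds change evenly? The synchronicity at the transition state of the 2-chlorophenyl member, 0.88, is larger than that at the transition state of the difluoromethyl member, 0.77. Where on the path does each transition state stand? The transition state of the 2-chlorophenyl member is central, and the transition state of the difluoromethyl member is early.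

The end of the step is still open. Computed for both sides, the reaction energy in electronic energy between the separate, relaxed molecules of the two sides at ωB97M-V/def2-TZVP//B3LYP-D3(BJ)/def2-SVP in the gas phase for the 2-chlorophenyl member, -24.6 kcal/mol, is higher than that for the difluoromethyl member, -31.7 kcal/mol.

Does the barrier go along with the C3-O9 distance at the transition state in this pair?

In this pair the lower barrier in electronic energy above the separated molecules at ωB97M-V/def2-TZVP//B3LYP-D3(BJ)/def2-SVP in the gas phase goes with the longer C3-O9 distance at the transition state.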